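Which bonds change in this step? `O[C@]12CCC[C@H](C1)C[C:3](=[O:4])C2.[RuH:1]<-1<-2<-3<-4<-5<-6(<-[cH]7[cH]5[cH]1[cH]4[cH]3[cH]27)[N](S(=O)(C)=O)CC[NH2:6]6>>O[C@]12CCC[C@H](C1)C[C@@H:3]([OH:4])C2.[Ru:1]1<-2<-3<-4<-5<-6([N](S(C)(=O)=O)CC[NH:6]1)<-[cH]1[cH]2[cH]3[cH]4[cH]5[cH]16`. By the drawing, C3-H1 and O4-H6 form, and Ru1-H1 and N6-H6 break. In kind, the step is a transfer of two hydrogens, one from ruthenium and one from nitrogen, to a carbonyl group. What sits on the metal? At the start Ru1 bears benzene and a mesylated ethylenediamine. The hydride H1 sits on Ru1, the proton H6 sits on N6 of the diamine, and the mesyl group sits on the other nitrogen. The ketone carbon C3 lies in a six-membered ring of a bridged bicycle, and a hydroxyl group hangs on a bridgehead. A neural network potential named OrbMol v2 yielded both energies and geometries. The two drawn molecules form one complex at the start and at the end.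

The forecaster saw the structures, the type of step, the method and a remark on the start, but no number. The forecaster judged the benzene ring a firmly held spectator and took the hydride H1 on this crowded, electron-rich metal to be reasonably hydridic. It reasoned that the mesylated nitrogen and N6 could both donate into the electron-poor metal once H1 had left, with N6 as an amido donor keeping the step from being strongly uphill. It saw an unstrained, fairly hindered ketone with no activation by conjugation and only slight polarity from the remote hydroxyl group. The forecaster expected hydride delivery to C3 to lead, with O4 already held by the acidic N6-H6 bond and the proton lagging a little in one concerted, asynchronous motion. It judged the barrier modest from a hydrogen-bonded minimum, raised a little by contact between the bicycle and benzene. It reasoned that the end would lie mildly uphill, eased by a hydrogen bond from the alcohol to the amido nitrogen. For the saddle point it expected an early-to-middle character, with the new carbon-hydrogen bond still long and the bond from the metal to the hydride stretched only modestly.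

Now you can set the calculation beside that reasoning. No bond lengths are given for the start and the end, as too few were checked. How far has each hydrogen travelled? C3-H1 measures 1.22 Å at the transition state, and Ru1-H1 is 1.85 Å at the saddle. N6-H6 is 1.20 Å at the saddle, and O4-H6 comes to 1.29 Å at the saddle point. And the frame around them? At the saddle point O4-C3 stands at 1.33 Å, and Ru1-N6 is 2.08 Å at the transition state. How straight are the two paths? At the saddle point the angle Ru1-H1-C3 comes to 154°, and the angle N6-H6-O4 measures 167° at the saddle point. Does the proton wait for the hydride to land? At the saddle point the hydride lies nearer to carbon than to the metal but still bridges both, and the proton is on the move. A stop on the way, at an ion pair in which only the hydride has moved, is not ruled out by this method, and it would mean a second saddle point. How did the forecast of the hydride fare? The forecast of 1.55 Å for C3-H1 in the transition structure turned out 0.33 Å too long. On Ru1-H1 at the saddle point the forecaster offered 1.73 Å, which is 0.12 Å too short.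

OrbMol v2 imitates ωB97M-V/def2-TZVPD; a small network taught at this level on similar steps corrected its electronic energies. How much does the step cost? Barriers count from the first minimum, in gas-phase electronic energy. You read an activation barrier of 20.7 kcal/mol. The start is one located arrangement of the partners, in one conformer, which need not be the lowest. The guess of 10.0 kcal/mol for the barrier ended up 10.7 kcal/mol too low. And the balance of the step? The end lies 5.6 kcal/mol above the start, and you count 15.1 kcal/mol for the reverse step. The guess of 4.0 kcal/mol for the end minus the start lay 1.6 kcal/mol too low. Zero-point energy is not part of the electronic energies, and a hydrogen moves in this step.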